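Picture the forecaster looking at the five-membered ring `C=[C:7]1N[C:4](=O)[NH:2][C:3]1=O` and asking what it would cost to cut a piece out of it. The forecaster reasoned that a ring of five atoms would contract to a ring of three. It reasoned that the small ring with its carbonyl group would be a very costly thing to make. The expelled fragment was thought to be stable enough, but the forecaster judged that this could not pay for what the ring gives up. From that the forecaster expected a product side lying well above the reactant, and it expected a very high barrier.

What did that imply for the look of the saddle point? The forecaster argued that a transition state before such a costly product should look like that product. It therefore expected C4-C7 to be already partly made, and it expected N2-C4 to be substantially stretched.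

Now read the structures yourself. The whole change is `C=[C:7]1N[C:4](=O)[NH:2][C:3]1=O>>O=[C:3]=[NH:2].C=[C:7]1N[C:4]1=O`. In the reactant C7 carries the exocyclic methylene group and is bonded to C3. Between reactant and products, C3-C7 breaks and N2-C4 breaks, while C4-C7 forms. The products are `[NH:2]=[C:3]=O` and the three-membered ring `C=[C:7]1N[C:4]1=O`. The four reacting atoms C7, C3, N2 and C4 make up a ring of four at the transition state.

What does the geometry look like there? The calculation gives lengths of 1.63 Å for C4-C7 and 2.30 Å for C3-C7 and 1.73 Å for N2-C4 at the transition state. To judge how much bonding is left you need a second kind of number, and a word on what it means: the charges are IAO charges and the bond orders are of Wiberg's kind, in the IAO basis, at B3LYP-D3(BJ)/def2-SVP on the data set's geometries. The calculation then gives a bond order of 0.63 for C4-C7 at the transition state, a bond order of 0.17 for C3-C7 and a bond order of 0.52 for N2-C4. How do the two breaking bonds compare? At the transition state, N2-C4 is less advanced than C3-C7. The bond that stays inside the leaving fragment shows a bond order of 1.58 for N2-C3 at the transition state. On the three bonds as a group: on average the three forming and breaking bonds stand at 66% of their change in bond order.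

Next you want the energies, and a convention is needed for them: unless something else is named, an energy here is an electronic energy at B3LYP-D3/TZVP in the gas phase, and a barrier is counted from the reactant as the data set optimised it on its own. The energies are the RGD1 data set's own, at B3LYP-D3/TZVP; the set assigned the saddle point to this reaction with a trained classifier and reports no path followed from it at a DFT level; bond orders and charges are ours, at B3LYP-D3(BJ)/def2-SVP on the data set's geometries. How high is the climb? The calculation gives a barrier of 116.2 kcal/mol in electronic energy at B3LYP-D3/TZVP in the gas phase (above the reactant as the data set optimised it on its own). For the two sides it gives a reaction energy of 74.7 kcal/mol in electronic energy at B3LYP-D3/TZVP in the gas phase (between the molecules of the two sides, each as the data set optimised it on its own). For the way back it gives a reverse barrier of 41.5 kcal/mol in electronic energy at B3LYP-D3/TZVP in the gas phase (above the separate products, each as the data set optimised it on its own).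

Now take the guesses one at a time. On the height: the blind forecast of 68.0 kcal/mol for the barrier in electronic energy at B3LYP-D3/TZVP in the gas phase (above the reactant as the data set optimised it on its own) came out 48.2 kcal/mol too low. On the new carbon-carbon bond: the blind forecast of 1.95 Å for C4-C7 at the transition state came out 0.32 Å too long. On the carbon-nitrogen bond that is given up: the forecast of 1.85 Å for N2-C4 came out 0.12 Å too long, which counts as a hit. On the character of the saddle point: the blind forecast that the transition state would be late holds: the transition state is late.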